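Which bonds have to be made and broken between the labelled atoms of `Clc1cccc([C:1]#[N+:5][O-:4])c1.COC(=O)[C:7]#[C:9]C(F)(F)F>>COC(=O)[c:7]1[o:4][n:5][c:1](-c2cccc(Cl)c2)[c:9]1C(F)(F)F`?

The step drawn here, read from left to right, is a 1,3-dipolar cycloaddition of a nitrile oxide to an alkyne.

Two bonds form, C1-C9 and O4-C7, and no bond breaks as drawn. C1-N5, a triple bond in the nitrile oxide, drops to a double bond. C9-C7, the triple bond of the alkyne, drops to a double bond as well.

What are the two molecules? The nitrile oxide `[O-:4][N+:5]#[C:1]c1cccc(Cl)c1` holds the chain C1, N5, O4: C1 is triple-bonded to N5, and N5 is single-bonded to O4. The formal positive charge stands on N5 and the formal negative charge on O4. C1 carries a chlorophenyl group, a benzene ring with its chlorine meta to C1. The alkyne `COC(=O)[C:7]#[C:9]C(F)(F)F` has no hydrogen on either end of its triple bond. C7 carries a methyl ester group, attached through the carbonyl carbon, and C9 carries a trifluoromethyl group.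

Which end of the alkyne is joined to which end of the nitrile oxide? As drawn, the carbon end of the chain, C1, is joined to C9, the alkyne carbon with the trifluoromethyl group. The oxygen end, O4, is joined to C7, the alkyne carbon with the ester group.

Which atoms make up the reacting ring at the saddle point? C1, N5, O4, C7 and C9 form a ring of five atoms there.

What is new in the product? The product `COC(=O)[c:7]1[o:4][n:5][c:1](-c2cccc(Cl)c2)[c:9]1C(F)(F)F` is an isoxazole, with a new ring closed through O4, N5, C1, C9 and C7. C7 now bears O4 and the ester group, C9 bears C1 and the trifluoromethyl group, and the formal charges are gone.

Counted from the separated molecules; in this class two molecules meet at the saddle point; all at B3LYP-D3(BJ)/def2-SVP in the gas phase, the geometries and harmonic frequencies too. Zero-point energy is what a molecule's vibrations keep at absolute zero; a barrier takes in its change from starting point to saddle point. A correction of +0.3 kcal/mol leads from 5.4 kcal/mol in electronic energy to 5.7 kcal/mol with zero-point energy. In the 118 reactions counted for this class the median correction is +0.6 kcal/mol, four in five from +0.3 kcal/mol to +1.0 kcal/mol. For a further reaction of the class: its electronic barrier plus 0.6 kcal/mol, margin 0.4 kcal/mol: enough in at least four of five counted reactions. For this reaction the sum is 6.0 kcal/mol, the computed barrier 5.7 kcal/mol: a gap of 0.3 kcal/mol, inside the margin.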